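`COC(OC)[C:5]1=[CH:2][CH2:4][S:9](=O)(=O)[CH2:8][CH:1]=[CH:6]1`

In the seven-membered ring of the reactant, sulfur S9 bears two oxygens and is flanked by two methylene carbons, C4 and C8. C4 is bonded to C2 and C8 to C1, each of them a ring alkene carbon. The dimethoxymethyl group sits on C5, the other alkene carbon of the C2-C5 double bond, and a single link joins C5 to C6, the alkene partner of C1. The reaction as drawn is `COC(OC)[C:5]1=[CH:2][CH2:4][S:9](=O)(=O)[CH2:8][CH:1]=[CH:6]1>>COC(OC)/[C:5]([CH:2]=[CH2:4])=[CH:6]/[CH:1]=[CH2:8].O=[S:9]=O`. As drawn, from left to right, this step is a cheletropic loss of sulfur dioxide from a 2,7-dihydrothiepine 1,1-dioxide to a hexa-1,3,5-triene whose middle double bond is cis along the chain. C4-S9 breaks and C8-S9 breaks, and S9 departs with its two oxygens as `O=S=O`. C4-C2 rises to a double bond, and C1-C8 rises to a double bond. C2-C5 drops to a single bond, C6-C1 drops to a single bond, and C5-C6 rises to a double bond. The new open chain, `[CH2:8]=[CH:1]/[CH:6]=[C:5](\[CH:2]=[CH2:4])C(OC)OC`, has C4 and C8 as its two methylene ends and bears the dimethoxymethyl group on C5, one carbon of its middle double bond. Counted from the reactant at its lowest located minimum: electronic energies, gas phase, geometries from B3LYP-D3(BJ)/def2-SVP throughout. +4.6 kcal/mol: by so much this step's barrier moves from B3LYP-D3(BJ)/def2-SVP, 20.3 kcal/mol, to B3LYP-D3(BJ)/def2-TZVP, 24.9 kcal/mol. Among the 109 steps of its class computed alike the median move is +4.9 kcal/mol; between +4.3 kcal/mol and +5.3 kcal/mol lie eight of ten: this step lies inside that span. The barrier at B3LYP-D3(BJ)/def2-TZVP of a next step computed alike is estimated by its barrier at B3LYP-D3(BJ)/def2-SVP with the class's median added, give or take 0.6 kcal/mol: in the class itself that held for eight of ten or more of the steps. Left as it stands, this step's 20.3 kcal/mol at B3LYP-D3(BJ)/def2-SVP lies 4.6 kcal/mol from its barrier at B3LYP-D3(BJ)/def2-TZVP; the class's median added gives a sum of 25.2 kcal/mol, 0.3 kcal/mol away: within the allowance. This step is one of the 109 steps counted. B3LYP-D3(BJ)/def2-TZVP puts this step's barrier too low: on the same geometries ωB97M-V/def2-TZVP gives 37.1 kcal/mol.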